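As drawn, the reaction is `C[C:10]1=[C:3](c2ccncc2)[C:8](=[O:6])[C:5](=[O:9])[O:7]1>>C[C:10]([C:3](c1ccncc1)=[C:8]=[O:6])=[O:7].[C-:5]#[O+:9]`. The step drawn here, read from left to right, is a loss of carbon monoxide from a furan-2,3-dione to an alpha-oxoketene. The reactant `C[C:10]1=[C:3](c2ccncc2)[C:8](=[O:6])[C:5](=[O:9])[O:7]1` is a single five-membered ring of four carbon atoms and one oxygen atom. A methyl group sits on C10, and a pyridyl group, bound through the ring carbon opposite its nitrogen, sits on C3; these two carbons share the ring's carbon-carbon double bond. O6 is the carbonyl oxygen on C8 and O9 the carbonyl oxygen on C5, and the two carbonyl carbons stand side by side in the ring. The ring oxygen O7 links C5 to C10. Two bonds break: O7-C5 and C5-C8. Both belong to C5, which departs with O9 as carbon monoxide, `[C-:5]#[O+:9]`. What remains of the ring is the open-chain alpha-oxoketene `C[C:10](=[O:7])[C:3](=[C:8]=[O:6])c1ccncc1`. No pair of atoms unbonded on the reactant side is joined on the product side; the new bonds on that side are new multiple bonds between atoms already linked. O7-C10 rises to a double bond, and C10 is now a ketone carbon bearing the methyl group. C3-C10 drops to a single bond. C8-C3 rises to a double bond, and C8 becomes the central carbon of the ketene. C5-O9 rises to a triple bond, with a formal negative charge on C5 and a formal positive charge on O9. Both reaction energies are differences between the separate, relaxed molecules of the two sides, product side less reactant side; everything here is at B3LYP-D3(BJ)/def2-SVP in the gas phase, the geometries and harmonic frequencies too; in this class one molecule becomes two; each species counts as an ideal gas at 1 atm, 298.15 K. For this step the calculation gives a reaction energy of 23.9 kcal/mol in electronic energy and of 7.4 kcal/mol in free energy: its correction is -16.5 kcal/mol. By itself the entropy term is -13.8 kcal/mol: each of the two products has translation and rotation of its own, where the one reactant had a single share; zero-point energy and thermal enthalpy make up the other -2.7 kcal/mol of the correction. For the 8,144 computed steps of whatever class in which one molecule becomes two, the largest with 24 non-hydrogen atoms, around a median of -15.1 kcal/mol, four in five of the corrections lie from -17.1 kcal/mol to -13.3 kcal/mol; without a class to go by, the estimate is the electronic reaction energy less 15.1 kcal/mol, give or take 2.0 kcal/mol. The margin is too narrow for some kinds of splitting, though, which take off about 18 kcal/mol. Among 350 counted steps of this class the median correction is -15.7 kcal/mol; -16.2 kcal/mol to -14.9 kcal/mol holds four in five; the step told here stands under that range. The class's rule gives a further step's reaction energy in free energy as its electronic reaction energy less 15.7 kcal/mol, give or take 0.8 kcal/mol, that range's farthest reach from its median; a margin here is on the correction alone, not on the reaction energy's own accuracy. On this step, by the count of molecules alone, 23.9 kcal/mol less 15.1 kcal/mol gives 8.8 kcal/mol, 1.4 kcal/mol from the computed 7.4 kcal/mol: inside the count's margin of 2.0 kcal/mol. The class's rule on this step: 23.9 kcal/mol less 15.7 kcal/mol gives 8.2 kcal/mol, 0.8 kcal/mol from the computed 7.4 kcal/mol, inside the class's margin of 0.8 kcal/mol; here the class's rule comes nearer; a step beyond the end of the class's range that lies nearer the median can still lie inside the class's margin, which is that range's longer side. On the same geometries the more reliable ωB97M-V/def2-TZVP gives this step an electronic reaction energy of +16.9 kcal/mol.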